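What exactly changes in this molecule when it gives up its two-carbon bridge?

Look at the groups around the reacting atoms in the drawing: `N#C[C:6]1=[C:11](C#N)[C@@:3]2(c3cccnc3)[CH:8]=[CH:9][C@@H:4]1[CH2:1][CH2:5]2>>N#C[c:6]1[c:11](C#N)[c:3](-c2cccnc2)[cH:8][cH:9][cH:4]1.[CH2:1]=[CH2:5]`. As drawn, from left to right, this step is a retro-Diels-Alder loss of an alkene from a bicyclooctadiene to an arene. The reactant `N#C[C:6]1=[C:11](C#N)[C@@:3]2(c3cccnc3)[CH:8]=[CH:9][C@@H:4]1[CH2:1][CH2:5]2` has two bridgehead carbons, C3 and C4, joined by three bridges of two carbons each. C3 carries a pyridyl group, attached through the ring carbon meta to the ring nitrogen, and C4 carries a hydrogen. One bridge is made of two methylene carbons, with C1 bonded to C4 and C5 bonded to C3. Another bridge is the double bond between C8 and C9, each carbon bearing a hydrogen, with C8 bonded to C3 and C9 bonded to C4. The third bridge is the double bond between C6 and C11, each carbon bearing a cyano group, with C11 bonded to C3 and C6 bonded to C4. In the step, two bonds break: C3-C5 and C4-C1. C1-C5 rises to a double bond, and these two carbons make up the ethylene `C=C`. C3, C8, C9, C4, C6 and C11 make up the six-membered benzene ring of the arene `N#C[c:6]1[cH:4][cH:9][cH:8][c:3](-c2cccnc2)[c:11]1C#N`. In that arene the pyridyl group on C3 stands ortho to the cyano group on C11.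

The structures are the gas-phase ones throughout, and a solvent model is laid on them in single-point calculations; every barrier here is an electronic energy at B3LYP-D3(BJ)/def2-SVP; the zero of every barrier is the reactant at its lowest located minimum. For this step the calculation gives a barrier of 28.0 kcal/mol in the gas phase and of 27.2 kcal/mol in a conductor-like polarizable continuum model of acetonitrile; that makes a shift of -0.8 kcal/mol. Across the 158 steps counted in this class, the same change of medium shifts the barrier by -0.7 kcal/mol in the median, and by -1.2 kcal/mol to -0.1 kcal/mol in eight of ten; this step is one of the counted; it lies within that span. With a further step of the class in view, its barrier in the gas phase less 0.7 kcal/mol stands for the one in the conductor-like model of acetonitrile, in most cases within 0.6 kcal/mol (so far does the span reach from its median); the margin is on the shift alone, not on how true the continuum model is; the margin of this class is larger than half of its median shift (0.6 kcal/mol against 0.7 kcal/mol): in eight of ten counted steps the barrier shifts the same way, by -1.2 kcal/mol at one end and -0.1 kcal/mol at the other. On the present step 28.0 kcal/mol less 0.7 kcal/mol comes out at 27.3 kcal/mol; the barrier computed in the conductor-like model of acetonitrile is 27.2 kcal/mol, and that leaves 0.1 kcal/mol, inside the margin; the barrier in the gas phase, left as it is, lies 0.8 kcal/mol from the value computed in the conductor-like model of acetonitrile.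

How often such an estimate holds was counted on some computed cases of the class; for further cases it may hold less often.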